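What changes between the labelled atoms in this reaction, and how high is its barrier?

Let us start from the groups on and next to the reacting atoms in the reaction as drawn, `O=c1o[cH:5][c:2](C(F)(F)F)[cH:9][cH:3]1.CCOC(=O)[C:6]#[CH:7]>>CCOC(=O)[C:6]1=[CH:7][C@H:3]2C(=O)O[C@@H:5]1[C:2](C(F)(F)F)=[CH:9]2`. The step drawn here, read from left to right, is a Diels-Alder reaction of a 2-pyrone with an alkyne.

The six-membered ring of the pyrone holds five carbons and one oxygen. C5 bears a hydrogen and is bonded to the ring oxygen. C2 is its neighbour and carries the trifluoromethyl group. C9 bears a hydrogen. C3 also bears a hydrogen and is bonded to the ring's carbonyl carbon, which is joined to the ring oxygen to complete the lactone. The four reacting ring carbons run C5, C2, C9, C3, with C5 and C3 at the ends of that chain. In the alkyne, C7 is the terminal carbon and bears a hydrogen, while C6 carries the ethyl ester group through that group's carbonyl carbon.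

Two bonds form: C3-C7 and C5-C6. The hydrogen-bearing alkyne carbon joins the ring carbon beside the carbonyl, and the ester-bearing alkyne carbon joins the ring carbon beside the ring oxygen. Within the pyrone, C3-C9 and C2-C5 each drop to a single bond, and C9-C2 rises to a double bond. The triple bond C7-C6 becomes a double bond.

The product is a bicyclic lactone with C3 and C5 as bridgeheads, each now bearing one new carbon-carbon bond and keeping its hydrogen. Three bridges of two atoms span them: C7 and C6, with the ester on C6; C9 and C2, with the trifluoromethyl group on C2; and the lactone's carbonyl carbon and oxygen.

Gas phase, electronic energies, barriers from the separated molecules; the geometries come from B3LYP-D3(BJ)/def2-SVP. This step's barrier is 25.1 kcal/mol at B3LYP/def2-SVP and 14.6 kcal/mol at B3LYP-D3(BJ)/def2-SVP: it moves by -10.5 kcal/mol. In its class, 77 steps computed alike, the same change comes to -10.0 kcal/mol in the median and to between -11.0 kcal/mol and -8.9 kcal/mol in eight of ten: this step lies inside that span. What to allow for on a next step of this class computed alike: 1.1 kcal/mol around the barrier at B3LYP/def2-SVP with the class's median added, as in eight of ten or more of these steps. On this step itself 25.1 kcal/mol with the median added gives 15.1 kcal/mol, 0.5 kcal/mol from the 14.6 kcal/mol at B3LYP-D3(BJ)/def2-SVP: within that allowance; taken as it is, the barrier at B3LYP/def2-SVP misses that at B3LYP-D3(BJ)/def2-SVP by 10.5 kcal/mol; this step is one of the 77 steps counted.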